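Look at the groups on the reacting atoms in this step: `[CH-:8]=[NH2+:3].C[CH:7](O)CN>>C[C:7](O)(CN)[CH2:8][NH2:3]`. You find a methyl group, a hydroxyl group, an aminomethyl group and the hydrogen H7 on C7, while C8, bonded to N3, carries one hydrogen of its own. By its class are meant the steps of two public data sets, computed anew, that share its pattern of bonds formed, broken and changed in order between the same elements.

What are the two molecules? One of them, `[CH-:8]=[NH2+:3]`, has two heavy atoms, C8 and N3, joined by a double bond as drawn. C8 bears a hydrogen and a formal negative charge, and N3 bears two hydrogens and a formal positive charge, so the molecule as a whole is neutral. The other, `C[CH:7](O)CN`, is a chain of three carbons. C7 is its middle carbon and bears the hydroxyl group; one end of the chain is the methyl group, and the other end is a methylene carbon that bears an amino group.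

Which bonds change? Two bonds form, C8-H7 and C7-C8, and both of them end on C8. One bond breaks, C7-H7. C8-N3 drops to a single bond. So H7 passes from C7 to C8, and C8 becomes bonded to C7. Both formal charges are gone in the product. Do the methyl, hydroxyl and amino groups of the chain take part? As drawn, their bonds stay as they are.

And at the saddle point? Three of the four named atoms form a ring there, and C8-N3, a bond that changes, lies outside it.

What is new in the product, `C[C:7](O)(CN)[CH2:8][NH2:3]`? You now have a second aminomethyl group on C7, which has lost its hydrogen, and C8 bears the former H7 beside its own hydrogen and the amino group of N3.

On geometries from B3LYP-D3(BJ)/def2-SVP throughout: electronic energies in the gas phase, with barriers from the separated molecules. The barrier of this step: 22.2 kcal/mol at M06-2X/def2-TZVP; 23.9 kcal/mol at ωB97M-V/def2-TZVP; the move, +1.7 kcal/mol. For that change the class's median is +1.0 kcal/mol over 48 steps computed alike; eight of ten lie between +0.1 kcal/mol and +1.9 kcal/mol; this step lies inside that span. What to allow for on a next step of this class computed alike: 0.9 kcal/mol around the barrier at M06-2X/def2-TZVP with the class's median added, as in eight of ten or more of these steps. On this step itself 22.2 kcal/mol with the median added gives 23.2 kcal/mol, 0.7 kcal/mol from the 23.9 kcal/mol at ωB97M-V/def2-TZVP: within that allowance; without the median added the miss is 1.7 kcal/mol; this step is one of the 48 steps counted.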